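How high is the barrier of the step `CC(=O)[N:4]=[S@@:3](C1CC1)[CH2:2][C:7](C)=[CH2:8]>>CC(=O)[N:4]([CH2:8][C:7](C)=[CH2:2])[S:3]C1CC1`, and on what choices does the quoted number depend?

On the left, S3 carries a cyclopropyl group and the methylene carbon C2, and it is double-bonded to N4. N4 bears an acetyl group. C2 is joined to C7, which carries a methyl group and a double bond to the methylene end C8. Comparing the two sides, C8-N4 forms, C2-S3 breaks, C7-C2 rises to a double bond and C8-C7 drops to a single bond.

As drawn, from left to right, this step is a [2,3] rearrangement of an allyl sulfilimine to an N-allyl sulfenamide.

The forecaster reasoned that the sulfur-nitrogen double bond of the reactant was a weak, polarized ylide-type bond. Trading it for an ordinary sulfur-nitrogen single bond and a new carbon-nitrogen bond should outweigh the loss of the sulfur-carbon bond. The step should therefore be downhill. The acetyl group should add to that gain by leaving an amide-like nitrogen in the product. The forecaster argued that the same group would temper the attack of N4 on C8 and moderately raise the barrier. The forecaster reasoned that a rearrangement of this kind would still need only mild heating.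

Unless the sentence names something else, read every energy as electronic energy at ωB97M-V/def2-TZVP on geometries from B3LYP-D3(BJ)/def2-SVP in the gas phase and every barrier as measured from the reactant at its lowest located minimum.

The calculation gives a 25.5 kcal/mol barrier at ωB97M-V/def2-TZVP//B3LYP-D3(BJ)/def2-SVP in the gas phase, in electronic energy, above the reactant at its lowest located minimum. The blind forecast of 22.0 kcal/mol for the barrier in electronic energy above the reactant at its lowest located minimum at ωB97M-V/def2-TZVP//B3LYP-D3(BJ)/def2-SVP in the gas phase was 3.5 kcal/mol too low.

The count can also start where the path itself begins. That zero yields a 25.5 kcal/mol barrier at ωB97M-V/def2-TZVP//B3LYP-D3(BJ)/def2-SVP in the gas phase, in electronic energy, above the minimum at the reactant end of the path.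

Next comes the level of theory, with the structures left untouched. Level after level on the same structures (the saddle point and the minima on both sides, from B3LYP-D3(BJ)/def2-SVP), the barrier in electronic energy above the reactant at its lowest located minimum in the gas phase reads 13.9 kcal/mol at B3LYP-D3(BJ)/def2-SVP, 13.9 kcal/mol at B3LYP-D3(BJ)/6-31G(d), 24.1 kcal/mol at M06-2X/def2-TZVP, 17.8 kcal/mol at PBE0-D3(BJ)/def2-SVP and 25.5 kcal/mol at ωB97M-V/def2-TZVP. Set against the level of the geometries themselves, going from B3LYP-D3(BJ)/def2-SVP to B3LYP-D3(BJ)/6-31G(d)//B3LYP-D3(BJ)/def2-SVP, in electronic energy in the gas phase, moves the barrier, counted from the reactant at its lowest located minimum, by 0.0 kcal/mol: the two values count as about the same. In the same comparison, going from B3LYP-D3(BJ)/def2-SVP to M06-2X/def2-TZVP//B3LYP-D3(BJ)/def2-SVP, in electronic energy in the gas phase, raises the barrier, counted from the reactant at its lowest located minimum, by 10.2 kcal/mol. Likewise, going from B3LYP-D3(BJ)/def2-SVP to PBE0-D3(BJ)/def2-SVP//B3LYP-D3(BJ)/def2-SVP, in electronic energy in the gas phase, raises the barrier, counted from the reactant at its lowest located minimum, by 3.9 kcal/mol.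

The medium comes last, through four continuum models. For the first pair, going from the gas phase to a conductor-like polarizable continuum model of acetonitrile at B3LYP-D3(BJ)/def2-SVP, in electronic energy, raises the barrier, counted from the reactant at its lowest located minimum, by 2.5 kcal/mol, while going from the gas phase to the SMD (solvation model based on density) continuum model of acetonitrile at B3LYP-D3(BJ)/def2-SVP, in electronic energy, raises the barrier, counted from the reactant at its lowest located minimum, by 1.9 kcal/mol. For the second pair, going from the gas phase to a conductor-like polarizable continuum model of toluene at B3LYP-D3(BJ)/def2-SVP, in electronic energy, raises the barrier, counted from the reactant at its lowest located minimum, by 1.4 kcal/mol, while going from the gas phase to the SMD (solvation model based on density) continuum model of toluene at B3LYP-D3(BJ)/def2-SVP, in electronic energy, moves the barrier, counted from the reactant at its lowest located minimum, by 0.5 kcal/mol: the two values count as about the same.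

What remains is where the step leads. The path has a reaction energy of -17.9 kcal/mol at ωB97M-V/def2-TZVP//B3LYP-D3(BJ)/def2-SVP in the gas phase, in electronic energy, between the minima at the two ends of the path. It also has a reaction energy of -24.8 kcal/mol at B3LYP-D3(BJ)/def2-SVP in the gas phase, in electronic energy, between the minima at the two ends of the path. The step has a reaction energy of -22.1 kcal/mol at ωB97M-V/def2-TZVP//B3LYP-D3(BJ)/def2-SVP in the gas phase, in electronic energy, between the reactant and the product, each at its lowest located minimum. The blind forecast of -24.0 kcal/mol for the reaction energy in electronic energy between the reactant and the product, each at its lowest located minimum at ωB97M-V/def2-TZVP//B3LYP-D3(BJ)/def2-SVP in the gas phase was 1.9 kcal/mol too low, which counts as a hit.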